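How far along its path does the saddle point of this reaction lie, and does that go with the rest of its class?

Let us begin with what is drawn: `Clc1cccc([C:7]2=[CH:1][C@@H:2]([SiH3:4])[CH:6]=[CH:5]2)c1>>Clc1cccc([C:7]2=[CH:5][C@H:6]([SiH3:4])[CH:2]=[CH:1]2)c1`. Look at the left side. The carbon skeleton in the middle is a five-membered ring with two double bonds. C2 is its saturated carbon, and on C2 sit the silyl group and one hydrogen. The silicon, Si4, carries three hydrogens and nothing else. C2 has two ring neighbours, C1 and C6, and each of them bears one hydrogen. C1 is doubly bonded to C7, and C6 is doubly bonded to C5. C5 bears one hydrogen and is joined to C7 by a single bond. C7 holds the only other substituent of the ring, an aryl group with its chlorine in the meta position. That aryl-bearing carbon is a neighbour of C1 and of C5.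

On the right side the silyl group sits on C6, and C6 has become the saturated carbon, with its one hydrogen still in place. The double bonds now join C2 to C1 and C5 to C7. The aryl group remains on C7. Read as a whole, the product has the reactant's pattern of substituents, with the opposite sense at the carbon that holds silicon: the two drawn molecules are mirror images.

As drawn, from left to right, this step is a [1,5]-sigmatropic shift of a silyl group around a cyclopentadiene ring.

Now the account of the bonds. Silicon passes between two neighbouring ring carbons: Si4-C6 forms and Si4-C2 breaks, one bond of each kind in this step. Four ring bonds change their order as drawn. C2-C1 rises to a double bond, and C5-C7 rises to a double bond. C6-C5 drops to a single bond, and C7-C1 drops to a single bond. The ring bond joining the two carbons that exchange the silicon is drawn single on both sides. The aryl group takes part through C7 alone, as a substituent on a carbon whose two ring bonds swap their drawn orders, and its own bond to the ring stays in place.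

Energies are electronic, at B3LYP-D3(BJ)/def2-SVP in the gas phase, counted from the minimum at the reactant end of the path; how far a bond has come means the share made of its change in Wiberg bond order between the path's two ends. This step's barrier is 14.3 kcal/mol and its reaction energy +0.1 kcal/mol. The saddle point in numbers: Si4-C6 2.16 Å (bond order 0.43) and Si4-C2 2.16 Å (bond order 0.42). There the two forming and breaking bonds have come 50% of their way on the mean; in its class, 152 steps computed alike, the median is 51% and eight of ten lie between 49% and 54%: this step lies at the lower edge of that span, within a point of its end. Cut in two at their median reaction energy, +1.4 kcal/mol, these steps part so: the half with the lower reaction energies has its saddle points at a median of 50%, the other half at 52%: in this class the bonds have come less far at the saddle points of the steps with the lower reaction energies; this step is of the half with the lower reaction energies. Three classes computed alike, in the order of their median reaction energies, each with that median and with the median of how far the bonds have come at its saddle points: 166 steps of the kind a 1,3-dipolar cycloaddition of a nitrile ylide to an alkene: -61.9 kcal/mol, 23%; 209 steps of the kind a four-electron ring opening of a 2H-oxete: -27.6 kcal/mol, 48%; this step's own class, 152 steps: +1.4 kcal/mol, 51%. A next step of this step's class has 3 points to allow for around the class's median: eight of ten or more of its steps keep within that; less far the lower that next step's reaction energy. At the more reliable ωB97M-V/def2-TZVP the median reaction energy for the 1,3-dipolar cycloaddition of a nitrile ylide to an alkene would be about -70 kcal/mol in place of -61.9 kcal/mol.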